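`C[C:2](=[O:5])[C@@H:9](c1ccco1)[SiH:7](C)C`

C9, the stereogenic carbon, carries a furan ring and a silicon atom, Si7, and it is joined to the carbonyl carbon C2. C2 carries a methyl group and the carbonyl oxygen O5. Si7 bears two methyl groups and a hydrogen, and all three stay on it on both sides of the drawing.

The reaction as drawn is `C[C:2](=[O:5])[C@@H:9](c1ccco1)[SiH:7](C)C>>C/[C:2]([O:5][SiH:7](C)C)=[CH:9]\c1ccco1`. Si7 leaves C9 and ends on O5: the Si7-O5 bond forms and the Si7-C9 bond breaks. In the drawing, C2-O5 drops to a single bond and C9-C2 rises to a double bond. As drawn, from left to right, this step is a 1,3-shift of a silyl group from carbon to oxygen.

How should the atoms move? The forecaster reasoned that a lone pair on O5 would attack Si7. Silicon should expand its coordination to five while the bond to C9 stayed largely intact. Si7-O5 was thought to change first, with Si7-C9 letting go behind it. The path should have two phases through one transition state: an approach in which O5 binds Si7, then a cleavage in which C9 departs. The approach should lengthen the carbonyl bond, and the cleavage should form the C9-C2 double bond. The forecaster argued that the stronger silicon-oxygen bond would make the step downhill and would pull the transition state toward the middle. The furan ring on C9 should stabilise the negative charge developing there, and it should ease the breaking of the bond to silicon.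

Now for the path itself. For the energies along it, unless something else is named, an energy here is an electronic energy at B3LYP-D3(BJ)/def2-SVP in the gas phase, and a barrier is counted from the minimum at the reactant end of the path. The bond orders are of Wiberg's kind, in the IAO basis and the charges are IAO charges.

Where do O5 and C9 stand relative to Si7 at the first point to look at? At 25% of the stretch of the path in which the bonds change the electronic energy at B3LYP-D3(BJ)/def2-SVP in the gas phase is 20.1 kcal/mol above the minimum at the reactant end of the path, with Si7-O5 at 2.28 Å (bond order 0.16), Si7-C9 at 2.07 Å (0.68).

Where does the transition state lie? The transition state lies at 53% of the stretch of the path in which the bonds change. The blind forecast that the transition state would be central holds: the two forming and breaking bonds have made 54% of their change in bond order at the transition state, on average: by that measure (under 40% early, over 60% late) it is central; where it lies on the way, in per cent of the stretch, is another measure.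

How high is it? The calculation gives a 27.0 kcal/mol barrier in electronic energy above the minimum at the reactant end of the path at ωB97M-V/def2-TZVP//B3LYP-D3(BJ)/def2-SVP in the gas phase. The path's own profile has a 29.2 kcal/mol barrier in electronic energy above the minimum at the reactant end of the path at B3LYP-D3(BJ)/def2-SVP in the gas phase. The blind forecast of 27.0 kcal/mol for the barrier in electronic energy above the minimum at the reactant end of the path at B3LYP-D3(BJ)/def2-SVP in the gas phase came out 2.2 kcal/mol too low.

Do Si7-O5 and Si7-C9 change together or one after the other? The blind forecast that Si7-O5 would change before Si7-C9 along the path stays open: the calculation does not settle it. Si7-O5 reaches half of its change at 52% of the stretch of the path in which the bonds change, and Si7-C9 reaches half of its change at 51% of that stretch. Si7-C9 and Si7-O5 are about equally far along at the transition state. For the path as a whole, the blind forecast that the path would run in two stages does not hold: along the path the bonds change in one stage.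

What is left of Si7-C9 further along, and how close is O5 to Si7 there? At 75% of the stretch of the path in which the bonds change the electronic energy at B3LYP-D3(BJ)/def2-SVP in the gas phase is 22.5 kcal/mol above the minimum at the reactant end of the path, with Si7-O5 at 1.82 Å (bond order 0.61), Si7-C9 at 2.53 Å (0.11).

The point at 75% of that stretch is not the path's end: its energy stands 32.6 kcal/mol above the minimum at the product end of the path. The step has a reaction energy of -10.1 kcal/mol in electronic energy between the minima at the two ends of the path at B3LYP-D3(BJ)/def2-SVP in the gas phase.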